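`C1CC1[NH2+:8][BH3-:3].COCC[CH:1]=[O:4]`

Notes to self, groups at the reacting atoms read straight off the drawing: a cyclopropyl ring stands on N8 and a methoxyethyl chain on C1.

The step as drawn: `C1CC1[NH2+:8][BH3-:3].COCC[CH:1]=[O:4]>>C1CC1[NH:8][BH2:3].COCC[CH2:1][OH:4]`.

As drawn, from left to right, this step is a transfer of two hydrogens from an amine borane to a carbonyl group.

The left side holds the amine borane, a cyclopropylamine whose nitrogen N8 is bonded to the boron B3. N8 carries a formal plus charge and B3 a formal minus charge. B3 has three hydrogens, H3 among them, and N8 has two, H8 among them. Its partner is an aldehyde, with the carbonyl carbon C1 doubly bonded to O4 and carrying one hydrogen. The right side holds the aminoborane, where N8 has one hydrogen and B3 has two, and neither atom carries a formal charge. Beside it stands an alcohol with the same methoxyethyl chain, in which C1 has two hydrogens and O4 has one. Two bonds are new on the product side: H3-C1 and H8-O4. Two are gone: B3-H3 and H8-N8. C1-O4 drops to a single bond.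

Each reaction energy is the difference between the separate, relaxed molecules of the two sides: what the product side has, less what the reactant side has; in this class two molecules become two others; geometries, harmonic frequencies and energies are all computed at B3LYP-D3(BJ)/def2-SVP in the gas phase; 298.15 K, every species an ideal gas at 1 atm. This step has an electronic reaction energy of -24.4 kcal/mol; in free energy it stands at -21.5 kcal/mol: a correction of +2.9 kcal/mol. By itself the entropy term is +1.1 kcal/mol: no molecule is gained or lost, so little free motion is traded for vibration or back; the remaining +1.8 kcal/mol of the correction comes from zero-point energy and thermal enthalpy. Over all 2,071 computed steps in which two molecules become two others, whatever their class, none larger than 23 non-hydrogen atoms, the median of the corrections is +1.9 kcal/mol and four in five fall between +0.1 kcal/mol and +3.7 kcal/mol; where no class is known, add 1.9 kcal/mol to the electronic reaction energy and keep a margin of 1.8 kcal/mol. A step run backwards has the opposite correction, though, so that estimate holds only for steps like those counted. Among 296 counted steps of this class the median correction is +2.2 kcal/mol; +1.1 kcal/mol to +2.9 kcal/mol holds four in five; the step told here stands at the upper end of that range. The reaction energy in free energy of a further step of this class is estimated by its electronic reaction energy plus 2.2 kcal/mol, the margin being 1.1 kcal/mol (how far that range reaches from its median); the two margins come from how far the corrections scatter; the error of the level itself is in neither. For this step the count of molecules alone leads to -22.5 kcal/mol, the calculation to -21.5 kcal/mol: a gap of 1.0 kcal/mol, inside the count's margin of 1.8 kcal/mol. The class's rule yields -24.4 kcal/mol plus 2.2 kcal/mol, that is -22.2 kcal/mol, and leaves 0.7 kcal/mol to the computed -21.5 kcal/mol: inside the class's margin of 1.1 kcal/mol; the nearer estimate is the class's.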